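The bonds that have to be made and broken carry their atom labels in `O[CH:5]=[CH2:9].C[C:1](N)=[O:8]>>C[C@@:1]1(N)[O:8][C@@H:5](O)[CH2:9]1`. In this step, as in every member of its class, a carbon-carbon bond forms, a carbon-oxygen bond forms, a carbon-carbon double bond becomes a single bond and a carbon-oxygen double bond becomes a single bond; the members are steps that start from two molecules, all from a public data set and recomputed here. The sorting looks at the changing bonds and at which of them share an atom, at nothing beyond in the molecules; the members hold up to 10 non-hydrogen atoms. One molecule, `[CH2:9]=[CH:5]O`, is ethenol, also called vinyl alcohol: C5 carries a hydroxyl group and one hydrogen, and C9 is a methylene end. The other, `C[C:1](N)=[O:8]`, is acetamide: its carbonyl carbon C1 carries a methyl group and an amino group, and O8 is the carbonyl oxygen. All four reacting atoms stand in double bonds in the reactants, C5 and C9 in the alkene, C1 and O8 in the carbonyl group. Two bonds form between the molecules: C1-C9 joins the amide carbon to the methylene end, and O8-C5 joins the carbonyl oxygen to the hydroxyl-bearing carbon. C5-C9 drops to a single bond, and C1-O8 drops to a single bond. New in the product `C[C@:1]1(N)[CH2:9][C@H:5](O)[O:8]1` is a four-membered oxetane ring, in which C1 now bears the methyl and amino groups and C5 the hydroxyl group and one hydrogen. C1 and C5 are drawn as stereocentres, each with a defined configuration. Geometries from B3LYP-D3(BJ)/def2-SVP; on them electronic energies in the gas phase, barriers from the separated molecules. Between B3LYP-D3(BJ)/def2-SVP and ωB97M-V/def2-TZVP this step's barrier moves by +2.2 kcal/mol: from 49.9 kcal/mol to 52.1 kcal/mol. Eight of ten of the 193 steps of its class computed alike show a move between -0.5 kcal/mol and +3.1 kcal/mol, with a median of +1.0 kcal/mol: this step lies inside that span. A median move of +1.0 kcal/mol is less than the scatter around it: the allowance counts for more than the median; the barrier at ωB97M-V/def2-TZVP of a next step computed alike is estimated by its barrier at B3LYP-D3(BJ)/def2-SVP with the class's median added, give or take 2.1 kcal/mol: in the class itself that held for eight of ten or more of the steps. Left as it stands, this step's 49.9 kcal/mol at B3LYP-D3(BJ)/def2-SVP lies 2.2 kcal/mol from its barrier at ωB97M-V/def2-TZVP; once the median is added the distance is 1.2 kcal/mol (the sum: 50.9 kcal/mol): within the allowance. This step belongs to the 193 steps counted.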